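Let us start with what is drawn on the board. The reactant is `C/C(O)=C(\O)C(N)=O`, with labels `C/[C:1]([OH:8])=[C:9](\O)[C:5](N)=O`. C1 carries a methyl group and the hydroxyl oxygen O8. Its neighbour across the double bond, C9, carries a second hydroxyl group and the carbon C5. C5 is a carbonyl carbon with an amino group on it. The products are `C[C:1]#[C:9]O` and `N[C:5](=O)[OH:8]`. Reading one side against the other, we see what must happen: C5-O8 forms, C9-C5 breaks, C1-O8 breaks, and the link between C1 and C9, drawn double in the reactant, is drawn triple in the product. The reacting atoms C1, C9, C5 and O8 make a ring of four atoms at the transition state.

Before we look at any number, we retell what somebody with only these drawings thought. The forecaster reasoned that a closed array of four centres should make the step costly. It reasoned that a lone pair on O8 could reach for C5 and should soften this somewhat. The forecaster thought the amino group on C5 would make that carbon a poor partner for O8, which should keep the barrier up. On the sequence, the forecaster argued that the bond from C1 to O8 shares in the alkene conjugation and would be costly to cut. It expected C9-C5 to stretch under a push from the enol, and it expected C1-O8 to let go only afterwards. The forecaster judged that so much reorganisation of bonds should put the transition state in the middle. With a single saddle and no shoulder in mind, it expected one continuous stage.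

Now we walk the path from the reactant end. Two conventions for what we write next: unless something else is named, an energy here is an electronic energy at B3LYP-D3(BJ)/def2-SVP in the gas phase, and a barrier is counted from the minimum at the reactant end of the path, and bond orders are Wiberg bond orders in the IAO basis.

At our opening stop we look at the distance from O8 to C5 and at the bonds C9-C5 and C1-O8: 25% into the stretch of the path in which the bonds change, the electronic energy at B3LYP-D3(BJ)/def2-SVP in the gas phase stands at 19.0 kcal/mol above the minimum at the reactant end of the path; C5-O8 is 2.50 Å long (bond order 0.02), C9-C5 is 1.51 Å long (0.93), C1-O8 is 1.40 Å long (0.99).

Where is the top of the hill? In the calculation, the transition state comes at 79% of the stretch of the path in which the bonds change. At that place we can compare the changing bonds pair by pair: at the transition state, C9-C5 is less advanced than C5-O8, and at the transition state, C1-O8 is further along than C9-C5.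

How high is it? The path's own level gives a barrier in electronic energy above the minimum at the reactant end of the path at B3LYP-D3(BJ)/def2-SVP in the gas phase that comes to 92.6 kcal/mol. A single-point energy on the same geometries yields a barrier in electronic energy above the minimum at the reactant end of the path at ωB97M-V/def2-TZVP//B3LYP-D3(BJ)/def2-SVP in the gas phase that comes to 90.3 kcal/mol. On the height, then: the blind forecast of 60.0 kcal/mol for the barrier in electronic energy above the minimum at the reactant end of the path at B3LYP-D3(BJ)/def2-SVP in the gas phase lies 32.6 kcal/mol under the calculated value.

Next we go to the product end of the stretch and look at the same three distances again, now asking what holds the two fragments: 98% into the stretch of the path in which the bonds change, the electronic energy at B3LYP-D3(BJ)/def2-SVP in the gas phase stands at 64.8 kcal/mol above the minimum at the reactant end of the path; C5-O8 is 1.38 Å long (bond order 1.00), C9-C5 is 2.15 Å long (0.12), C1-O8 is 2.44 Å long (0.01).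

That leaves three questions on the board. As for the place of the saddle point, the blind forecast that the transition state would be central holds: judged by how far the bond changes have come, the transition state is central. The forecast that the path would run in one stage holds: the path runs in one stage. Concerning the sequence of the two breaking bonds, the forecast that C9-C5 would change before C1-O8 along the path has the numbers leaning against it: they put C1-O8 ahead at the transition state and at the product end of the stretch, though not by enough on every measure for a firm call.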